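The reaction `CCC(=O)[C:1](/[CH:9]=[CH:7]\[CH:3]=[CH2:6])=[O:5]>>CCC(=O)[C:1]1=[CH:9][CH:7]=[CH:3][CH2:6][O:5]1` starts from a chain that carries two neighbouring carbonyl groups. C1 bears O5 as its carbonyl oxygen, and on one side it holds the propanoyl group, whose own carbonyl carbon stands directly next to C1. On the other side C1 holds the alkene carbon C9. From C9 the chain runs on through C7 and C3 to C6, a methylene end with two hydrogens. C9, C7 and C3 each bear one hydrogen, and no other substituent sits on them. The double bond between C9 and C7 is drawn with C1 and C3 on the same side, and the double bond between C3 and C6 closes off the chain. Three double bonds thus alternate with single bonds along the six atoms O5, C1, C9, C7, C3 and C6, which places O5 and C6 at the two ends of one conjugated path.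

The product side shows what must change. O5 is now bonded to C6 as well as to C1, so a ring closes. This ring is six-membered, with five carbons and one oxygen. Within it C1 carries a double bond to C9, C7 carries a double bond to C3, and C6 is a saturated methylene carbon between C3 and O5. The former carbonyl oxygen O5 is now an ether oxygen, and C1 keeps the propanoyl group, whose carbonyl group is drawn alike on both sides and stands outside the ring. No hydrogen changes place and no atom leaves, so the product is an isomer of the reactant.

Energies are electronic, at B3LYP-D3(BJ)/def2-SVP; the barrier is counted from the minimum at the reactant end of the path; each number in a solvent rests on single points at the gas-phase geometries and is set against the gas phase; 0.5 kcal/mol or less counts as about the same. The calculation gives this ring closure a barrier of 14.6 kcal/mol in the gas phase. Acetonitrile lowers the barrier by 0.4 kcal/mol in the conductor-like model and lowers it by 0.9 kcal/mol in SMD: the first counts as about the same as in the gas phase. Toluene lowers the barrier by 0.2 kcal/mol in the conductor-like model and lowers it by 0.7 kcal/mol in SMD: the first counts as about the same as in the gas phase. Acetonitrile and toluene leave the barrier about where the other does, 0.2 kcal/mol apart, both in the conductor-like model. The charges are IAO charges. The labelled atoms are the carbonyl carbon C1 and its oxygen O5, the chain carbons C9, C7 and C3, and the methylene end C6; at them C6-O5 forms, C3-C7 and C9-C1 rise to double bonds, and C6-C3, C7-C9 and C1-O5 drop to single bonds. Signs aside, the labelled atoms bear about as much charge at the transition state as at the reactant end of the path. In every 100 steps computed alike whose labelled atoms bear about as much charge, signs aside, at the transition state, acetonitrile in the conductor-like model lowers the barrier in 51, raises it in 16 and leaves it about the same in 33: this step belongs to the 33 with about the same barrier; in SMD acetonitrile lowers this step's barrier.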